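Bonds to account for in `N#CC[N:9]=[N+:3]=[N-:8].C[Se][CH:6]=[CH2:7]>>C[Se][C@@H:6]1[N:8]=[N:3][N:9](CC#N)[CH2:7]1`: N9-C7 and N8-C6 are the two that form. As drawn, from left to right, this step is a 1,3-dipolar cycloaddition of an azide to an alkene.

Azide partner, `N#CC[N:9]=[N+:3]=[N-:8]`: the chain of three nitrogens runs N9, N3, N8, with a double bond drawn between each neighbouring pair, a formal plus on N3 and a formal minus on N8. N9 is the substituted end; it carries a methylene group, and that methylene carries a cyano group. N8 has no substituent at all.

Alkene partner, `[CH2:7]=[CH:6][Se]C`: C6 and C7 share the double bond. C6 carries one hydrogen and a selenium atom, and that selenium carries a methyl group on its other side. C7 is a methylene end, with two hydrogens and nothing else.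

The pairing as drawn, worth writing down: N9, the substituted nitrogen, goes onto C7, the carbon with two hydrogens. N8, the nitrogen with no substituent, goes onto C6, the carbon with selenium. N9-N3 drops to a single bond, and C7-C6 drops to a single bond. The cyano group and the methyl on selenium take no part in any drawn change.

New in `C[Se][C@H:6]1[CH2:7][N:9](CC#N)[N:3]=[N:8]1` is a ring of five atoms, closed through N9, N3, N8, C6 and C7, and the formal charges are gone. N9 now bears three single bonds, one of them to the methylene of the cyano side chain. N3 and N8 share a double bond in the ring. C6 now bears hydrogen, selenium, N8 and C7, and it is a stereocentre as drawn.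

Barriers from the separated molecules, in electronic energy, in the gas phase, on geometries optimised at B3LYP-D3(BJ)/def2-SVP. At M06-2X/def2-TZVP this step's barrier is 22.3 kcal/mol, at ωB97M-V/def2-TZVP 19.7 kcal/mol: a move by -2.6 kcal/mol. For that change the class's median is -2.4 kcal/mol over 443 steps computed alike; eight of ten lie between -2.7 kcal/mol and -1.9 kcal/mol; this step lies inside that span. The barrier at M06-2X/def2-TZVP with the class's median added came within 0.5 kcal/mol of the barrier at ωB97M-V/def2-TZVP in eight of ten or more of these steps: allow for as much on a next step of the class. For this step the sum is 19.9 kcal/mol and the barrier at ωB97M-V/def2-TZVP 19.7 kcal/mol: 0.2 kcal/mol apart, within the allowance.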